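The one bond to be made in `Fc1c(F)c(F)c([C:2](=[O:1])[N-:5][N+:4]#[C:3]c2ccccc2)c(F)c1F>>Fc1c(F)c(F)c(-[c:2]2[o:1][c:3](-c3ccccc3)[n:4][n:5]2)c(F)c1F` is C3-O1, and each link of the reactant has to survive into the product, with its bond order redrawn where the structures demand it.

The step drawn here, read from left to right, is a ring closure of an N-acyl nitrile imine to a 1,3,4-oxadiazole.

The reactant is neutral overall and carries two formal charges, a negative one on N5 and a positive one on N4. Its reacting part is a chain of five atoms, O1, C2, N5, N4 and C3, with a double bond from O1 to C2, a single bond from C2 to N5 and a triple bond from N4 to C3. The two ends of that chain are O1, the carbonyl oxygen, and C3, the carbon of the triple bond. C2 bears a pentafluorophenyl group, with all five ring positions beyond the point of attachment occupied by fluorine, and C3 bears an unsubstituted phenyl group. The product is an uncharged five-membered ring carrying two aryl substituents. C3-O1 is the new bond that closes it, joining the two chain ends, and O1 now stands between C2 and C3 as the ring oxygen. In the form of the product with localised double bonds, C2-O1 drops to a single bond, N5-C2 rises to a double bond and C3-N4 drops to a double bond. N4 and N5 are the two adjacent ring nitrogens, and their formal charges are gone on the product side.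

For both reaction energies the reactant side's energy is taken off the product side's: a difference between the reactant and the product, each at its lowest located minimum; a single level serves throughout, B3LYP-D3(BJ)/def2-SVP in the gas phase, for geometries and harmonic frequencies too; in this class one molecule becomes another; 298.15 K, every species an ideal gas at 1 atm. This step has an electronic reaction energy of -31.6 kcal/mol; in free energy it stands at -28.5 kcal/mol: a correction of +3.1 kcal/mol. Of this correction +0.7 kcal/mol is zero-point energy and thermal enthalpy and +2.4 kcal/mol the entropy term. Leaving the class aside and counting all 14,077 computed steps in which one molecule becomes another, none larger than 26 non-hydrogen atoms, the corrections centre on a median of 0.0 kcal/mol, with four in five between -1.7 kcal/mol and +2.8 kcal/mol; a step of an unknown class can go by its electronic reaction energy alone, give or take 2.8 kcal/mol. The 134 steps counted for this class have their median correction at +3.7 kcal/mol, and four in five of the corrections lie between +3.3 kcal/mol and +4.4 kcal/mol; this step lies under that range. For a further step of the class: add 3.7 kcal/mol to its electronic reaction energy to obtain the one in free energy; margin 0.7 kcal/mol, as far as that range reaches from the median; such a margin covers the correction alone and says nothing of how accurate either reaction energy is. On this step the coarser rule adds nothing: -31.6 kcal/mol against -28.5 kcal/mol computed, 3.1 kcal/mol apart, outside the coarser rule's margin of 2.8 kcal/mol. Worked with the class's median, -31.6 kcal/mol plus 3.7 kcal/mol comes to -27.9 kcal/mol, 0.6 kcal/mol from the computed -28.5 kcal/mol, inside the class's margin of 0.7 kcal/mol; here the class's rule comes nearer; since the class's margin is the longer side of the class's range, a step beyond the end nearer the median can still lie inside that margin. This step's electronic reaction energy is better taken from ωB97M-V/def2-TZVP, which on the same geometries gives -38.7 kcal/mol.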